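Start with what you can read off the drawing: `F/[CH:1]=[CH:7]/[CH:4]=[CH2:5].C1CC([CH:6]=[O:8])C1>>F[C@@H:1]1[CH:7]=[CH:4][CH2:5][C@H:6](C2CCC2)[O:8]1`. You have the diene `[CH2:5]=[CH:4]/[CH:7]=[CH:1]/F` and the aldehyde `[O:8]=[CH:6]C1CCC1`, which carries a cyclobutyl group on its carbonyl carbon C6. Which bonds must form? C5-C6 and C1-O8, two new bonds that close a ring of six atoms. C4-C7 rises to a double bond, and C1-C7, C4-C5 and C6-O8 drop to single bonds. Fluorine sits directly on C1, an atom that takes on a new bond. Now make the one change: put a methylthio group on that same carbon, which gives the diene `C=C/C=C/SC`.

What would you expect from the structures alone? The forecaster reasoned that the aldehyde would be the electron-poor partner. It reasoned that the barrier should depend on how well the diene could push density toward C6. The forecaster thought that sulfur would be a strong lone-pair donor into the diene. It judged that fluorine would be a poor donor with a strong inductive pull. It expected the methylthio member to have the lower barrier, and it also guessed how wide the gap between the two barriers would be.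

Energies are given in electronic energy at ωB97M-V/def2-TZVP//B3LYP-D3(BJ)/def2-SVP in the gas phase and a barrier is counted from the separated molecules, unless something else is named. The blind forecast that the methylthio member would have the lower barrier holds: the barrier in electronic energy above the separated molecules at ωB97M-V/def2-TZVP//B3LYP-D3(BJ)/def2-SVP in the gas phase for the methylthio member, 20.1 kcal/mol, is lower than that for the fluoro member, 21.6 kcal/mol. As to the size of the gap, the blind forecast of 4.0 kcal/mol for the gap by which the methylthio member would lie below the other, both barriers taken in electronic energy above the separated molecules at ωB97M-V/def2-TZVP//B3LYP-D3(BJ)/def2-SVP in the gas phase, came out 2.5 kcal/mol too large. Starting from the fluoro member, the barrier in electronic energy above the separated molecules at ωB97M-V/def2-TZVP//B3LYP-D3(BJ)/def2-SVP in the gas phase of the fluoro member lies 1.5 kcal/mol above that of the methylthio member.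

Now go to the transition states. By bond order is meant the Wiberg bond order in the IAO basis, by charge the IAO charge, at B3LYP-D3(BJ)/def2-SVP. The group stands on C1. The bond to ask about is C1-O8. In the optimised structures, C1-O8 at the transition state of the methylthio member, 2.20 Å, is longer than that bond at the transition state of the fluoro member, 2.01 Å. And at the other end of the diene? C5-C6 at the transition state of the methylthio member, 1.92 Å, is shorter than that bond at the transition state of the fluoro member, 2.06 Å. How do the two bonds stand to each other within one structure? At the transition state of the methylthio member, C1-O8 is less advanced than C5-C6. Where on the path do the two saddle points lie? The transition state of the methylthio member is central, and the transition state of the fluoro member is early.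

Next, take the charges on the atoms of the carbon-oxygen bond that forms. On the carbon, the charge on C1 at the transition state of the methylthio member, -0.14 e, is more negative than that at the transition state of the fluoro member, 0.30 e. On the oxygen, the charge on O8 at the transition state of the fluoro member, -0.46 e, is more positive than that at the transition state of the methylthio member, -0.52 e. At the other pair of atoms, the two members are about the same in the charge on C5 and the charge on C6, all at the transition state.

Where does the step end? The reaction energy in electronic energy between the separate, relaxed molecules of the two sides at ωB97M-V/def2-TZVP//B3LYP-D3(BJ)/def2-SVP in the gas phase for the fluoro member, -35.9 kcal/mol, is lower than that for the methylthio member, -28.0 kcal/mol. Now look once again at the two barriers: the barrier in electronic energy above the separated molecules at B3LYP-D3(BJ)/def2-SVP in the gas phase for the fluoro member, 16.8 kcal/mol, is higher than that for the methylthio member, 15.2 kcal/mol.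

And the C5-C6 distance at the transition state, does it go with the barrier? In this pair the lower barrier in electronic energy above the separated molecules at ωB97M-V/def2-TZVP//B3LYP-D3(BJ)/def2-SVP in the gas phase goes with the shorter C5-C6 distance at the transition state.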